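The problem as it is set: `[H]/N=[CH:2]/[C:1](N)=[C:4](/C)[CH:6]=O>>C[C:4]#[C:1]N.[H]/N=[CH:2]/[CH:6]=O`. For this step, how high is the barrier, and how long are C6-C2, C1-C2 and C4-C6 at the transition state? The convention of the wanted values comes next. What follows is electronic energy at ωB97M-V/def2-TZVP on geometries from B3LYP-D3(BJ)/def2-SVP in the gas phase wherever nothing else is named, with each barrier counted from the minimum at the reactant end of the path.

What has to be known at the outset is which bonds change, and the drawn structures settle that. C1 carries the amino group and the imine carbon C2. C4 carries the methyl group and the aldehyde carbon C6. C1-C2 breaks and C4-C6 breaks, while C6-C2 forms as a new bond. The products are the alkyne `C[C:4]#[C:1]N` and the formyl imine `[H]/N=[CH:2]/[CH:6]=O`. The reacting atoms C1, C2, C6 and C4 make a ring of four atoms at the transition state.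

What would one say without any number? The forecaster reasoned that a four-centre extrusion of an alkyne should cost well beyond an ordinary pericyclic step. It mistakenly thought that the nitrogen on C2 and the oxygen on C6 would polarise the two breaking bonds in opposite senses (both withdraw electrons, so they act in the same sense), and concluded that the cost should come down somewhat. The forecaster expected both breaking bonds to be stretched well beyond a single bond. It reasoned that the aldehyde carbon would be freed more readily, so C4-C6 should be the longer of the two.

How high is the climb? The calculation gives a 99.9 kcal/mol barrier in electronic energy above the minimum at the reactant end of the path at ωB97M-V/def2-TZVP//B3LYP-D3(BJ)/def2-SVP in the gas phase. Against that value, the blind forecast of 62.0 kcal/mol for the barrier in electronic energy above the minimum at the reactant end of the path at ωB97M-V/def2-TZVP//B3LYP-D3(BJ)/def2-SVP in the gas phase lies 37.9 kcal/mol under the calculated value.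

Where do the three bonds stand at the saddle point? The optimised structure shows 1.73 Å for C6-C2 and 2.15 Å for C1-C2 and 1.55 Å for C4-C6 at the transition state. The reference for the two breaking bonds is C1-C2 measuring 1.49 Å at the reactant end of the path and C4-C6 measuring 1.46 Å. On the bond to the imine carbon, the blind forecast of 2.05 Å for C1-C2 at the transition state is 0.10 Å shorter than the calculated value and counts as a hit. The forecast of 2.15 Å for C4-C6 is 0.60 Å longer than the calculated value.

How do the two breaking bonds compare in what is left of them? Bond orders are Wiberg bond orders in the IAO basis and charges are IAO charges, at B3LYP-D3(BJ)/def2-SVP. In those terms the bond order of C4-C6 at the transition state, 0.85, is larger than that of C1-C2, 0.25. As for the sequence, along the path C4-C6 lags behind C1-C2.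

The answer: a barrier of 99.9 kcal/mol in electronic energy above the minimum at the reactant end of the path at ωB97M-V/def2-TZVP//B3LYP-D3(BJ)/def2-SVP in the gas phase; C6-C2 at 1.73 Å and C1-C2 at 2.15 Å and C4-C6 at 1.55 Å at the transition state.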